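Two bonds have to be made in `CC(=O)/[CH:3]=[N+:7](/C)[O-:6].COC(=O)CC[C:1]#[CH:9]>>COC(=O)CC[C:1]1=[CH:9][O:6][N:7](C)[C@@H:3]1C(C)=O`: C3-C1 and O6-C9. The drawing shows no bond broken outright. C3-N7 drops to a single bond, and C1-C9, drawn triple on the left, is drawn double on the right. C3 carries the acetyl group, N7 carries a methyl group and O6, C1 carries the chain that ends in the methyl ester, and C9 carries a hydrogen. N7 bears the formal positive charge and O6 the formal negative charge, and neither charge remains in the drawn product. As drawn, from left to right, this step is a 1,3-dipolar cycloaddition of a nitrone to an alkyne.

What ring do the two new bonds close? The product holds a five-membered ring of C1, C9, O6, N7 and C3, with C1 and C9 joined by a double bond.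

What shape does the path pass through on its way there? The saddle point and the minima on both sides were optimised at B3LYP-D3(BJ)/def2-SVP, and every other level here is a single point on those geometries. At the saddle point the reacting atoms form a ring of five atoms. The shape is s-trans: the non-reacting carbonyl group on C3 has its oxygen on the side of its bond to C3 away from the double bond C3-N7.

How high is the barrier at the level of those geometries, and what energy does the step release? Here the level is B3LYP-D3(BJ)/def2-SVP in the gas phase, energies are told in electronic energy and a barrier is measured from the separated molecules, save where something else is named. The calculation gives a barrier of 4.8 kcal/mol in electronic energy above the separated molecules at B3LYP-D3(BJ)/def2-SVP in the gas phase. Across the whole step there is a reaction energy of -49.9 kcal/mol in electronic energy between the separate, relaxed molecules of the two sides at B3LYP-D3(BJ)/def2-SVP in the gas phase.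

How far does the number differ at another level? Take PBE0-D3(BJ)/def2-TZVP next. Computed this way, the step has a barrier of 9.6 kcal/mol in electronic energy above the separated molecules at PBE0-D3(BJ)/def2-TZVP//B3LYP-D3(BJ)/def2-SVP in the gas phase. Beside it stands a reaction energy of -50.2 kcal/mol in electronic energy between the separate, relaxed molecules of the two sides at PBE0-D3(BJ)/def2-TZVP//B3LYP-D3(BJ)/def2-SVP in the gas phase. With B3LYP-D3(BJ)/def2-SVP as the reference, PBE0-D3(BJ)/def2-TZVP//B3LYP-D3(BJ)/def2-SVP gives a barrier, counted from the separated molecules, that is 4.8 kcal/mol higher, in electronic energy in the gas phase.

And what does a single point with ωB97X-D/6-311+G(d,p) give? Here the step has a barrier of 11.5 kcal/mol in electronic energy above the separated molecules at ωB97X-D/6-311+G(d,p)//B3LYP-D3(BJ)/def2-SVP in the gas phase. Beside it stands a reaction energy of -49.2 kcal/mol in electronic energy between the separate, relaxed molecules of the two sides at ωB97X-D/6-311+G(d,p)//B3LYP-D3(BJ)/def2-SVP in the gas phase. With B3LYP-D3(BJ)/def2-SVP as the reference, ωB97X-D/6-311+G(d,p)//B3LYP-D3(BJ)/def2-SVP gives a barrier, counted from the separated molecules, that is 6.7 kcal/mol higher, in electronic energy in the gas phase.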